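`COC[C:1][F:3].C1CC1[SiH3:6]`

The bonds to be made and broken, C1-Si6, C1-H6 and Si6-H6, belong to this reaction: `COC[C:1][F:3].C1CC1[SiH3:6]>>COC[C@@H:1]([F:3])[SiH2:6]C1CC1`.

As drawn, from left to right, this step is an insertion of a singlet carbene into the Si-H bond of a hydrosilane.

Which bonds are new and which are gone? C1-Si6 and C1-H6 are new on the product side. Si6-H6 is gone.

What reacts at the carbon end? The molecule `COC[C:1][F:3]` is the carbene. Its C1 has two bonds as drawn, one to the fluorine F3 and one to the methylene end of a methoxymethyl group.

What reacts at the silicon end? The molecule `[SiH3:6]C1CC1` is a silane bearing a cyclopropyl ring. Its Si6 carries three hydrogens, and H6 is the one that reacts.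

What stands on the product side? The single molecule `COC[C@@H:1]([F:3])[SiH2:6]C1CC1` is again a silane. C1 is now a stereocentre with a defined configuration as drawn, and H6 is bonded to it. Si6 carries two hydrogens.

Both reaction energies are differences between the separate, relaxed molecules of the two sides, product side less reactant side; in this class two molecules become one; energies, geometries and harmonic frequencies alike come from B3LYP-D3(BJ)/def2-SVP, gas phase; each species counts as an ideal gas at 1 atm, 298.15 K. For this step the calculation gives a reaction energy of -87.4 kcal/mol in electronic energy and of -69.4 kcal/mol in free energy: its correction is +18.0 kcal/mol. The entropy term alone comes to +13.0 kcal/mol: the product is one molecule where two moved and turned freely, and that motion is now vibration; zero-point energy and thermal enthalpy make up the other +5.0 kcal/mol of the correction. Leaving the class aside and counting all 22,021 computed steps in which two molecules become one, none larger than 28 non-hydrogen atoms, the correction has a median of +18.1 kcal/mol, and four in five lie between +16.1 kcal/mol and +19.7 kcal/mol; without a class to go by, the estimate is the electronic reaction energy plus 18.1 kcal/mol, give or take 2.0 kcal/mol. That margin comes from the classes counted, most of them cycloadditions, and does not hold for every class: many steps that join two molecules add only about 15 kcal/mol. In this one class 39 steps are counted: median correction +16.8 kcal/mol, four fifths of them between +15.1 kcal/mol and +18.3 kcal/mol; this step lies inside that range. For a further step of the class: add 16.8 kcal/mol to its electronic reaction energy to obtain the one in free energy; margin 1.7 kcal/mol (how far that range reaches from its median); neither margin says how accurate a reaction energy is at this level: each measures the spread of the correction. Worked on this step, the rule by the count of molecules gives -69.3 kcal/mol; computed: -69.4 kcal/mol; 0.1 kcal/mol apart, inside the count's margin of 2.0 kcal/mol. The class's rule on this step: -87.4 kcal/mol plus 16.8 kcal/mol gives -70.6 kcal/mol, 1.2 kcal/mol from the computed -69.4 kcal/mol, inside the class's margin of 1.7 kcal/mol; the nearer estimate is the coarser one.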